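`CC(C)[N@H+:4](C)[BH3-:6].O=[C:8]=[O:1]`

How high is the barrier of this step, and which number do I quote for it, given how many are around?

Start with what sits on the reacting atoms. N4 carries a methyl group, an isopropyl group and H4, and it is bonded to B6. B6 carries H6 and two further hydrogens. C8 of carbon dioxide is doubly bonded to O1 and to a second oxygen. The step as drawn is `CC(C)[N@H+:4](C)[BH3-:6].O=[C:8]=[O:1]>>CC(C)[N:4](C)[BH2:6].O=[CH:8][OH:1]`. The step drawn here, read from left to right, is a transfer of two hydrogens from an amine borane to carbon dioxide. H4-O1 forms and H6-C8 forms. H4-N4 breaks and B6-H6 breaks. C8-O1 drops to a single bond.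

What could one guess from these structures alone? The forecaster reasoned that the methyl and isopropyl groups would push electron density through N4 onto B6. It expected that push to make H6 easier to deliver to C8. The forecaster judged carbon dioxide a poor hydride acceptor because its linear geometry would have to bend. It expected this bending to be the costly part of the climb. For the whole step, the forecaster reasoned that the amine borane should give up its two hydrogens with a gain in energy as the boron-nitrogen bond strengthened. It expected carbon dioxide to take them up at close to no cost. It concluded that the step should run downhill.

Let me fix one thing before any energy. The setting, unless another is named: electronic energy, ωB97M-V/def2-TZVP//B3LYP-D3(BJ)/def2-SVP, the gas phase, with a barrier measured from the separated molecules. On that footing the calculation gives a 22.8 kcal/mol barrier above the separated molecules, in electronic energy at ωB97M-V/def2-TZVP//B3LYP-D3(BJ)/def2-SVP in the gas phase. The blind forecast of 26.0 kcal/mol for the barrier in electronic energy above the separated molecules at ωB97M-V/def2-TZVP//B3LYP-D3(BJ)/def2-SVP in the gas phase proved 3.2 kcal/mol too high.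

Now keep the geometries and change the level. With the saddle point and the minima on both sides kept as optimised at B3LYP-D3(BJ)/def2-SVP, the barrier in electronic energy above the separated molecules in the gas phase comes to 15.7 kcal/mol at B3LYP-D3(BJ)/def2-SVP, 21.3 kcal/mol at M06-2X/def2-TZVP, 14.2 kcal/mol at PBE0-D3(BJ)/def2-SVP, 23.2 kcal/mol at ωB97X-D/def2-TZVP and 22.8 kcal/mol at ωB97M-V/def2-TZVP. Each of these can also be read as a shift from the level of the geometries. With B3LYP-D3(BJ)/def2-SVP as the reference, M06-2X/def2-TZVP//B3LYP-D3(BJ)/def2-SVP gives a barrier, counted from the separated molecules, that is 5.6 kcal/mol higher, in electronic energy in the gas phase. With B3LYP-D3(BJ)/def2-SVP as the reference, PBE0-D3(BJ)/def2-SVP//B3LYP-D3(BJ)/def2-SVP gives a barrier, counted from the separated molecules, that is 1.5 kcal/mol lower, in electronic energy in the gas phase. With B3LYP-D3(BJ)/def2-SVP as the reference, ωB97X-D/def2-TZVP//B3LYP-D3(BJ)/def2-SVP gives a barrier, counted from the separated molecules, that is 7.5 kcal/mol higher, in electronic energy in the gas phase.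

The medium comes last. At B3LYP-D3(BJ)/def2-SVP, in electronic energy, a conductor-like polarizable continuum model of acetonitrile in place of the gas phase raises the barrier, counted from the separated molecules, by 3.2 kcal/mol, and at B3LYP-D3(BJ)/def2-SVP, in electronic energy, the SMD (solvation model based on density) continuum model of acetonitrile in place of the gas phase raises the barrier, counted from the separated molecules, by 4.1 kcal/mol. Likewise, at B3LYP-D3(BJ)/def2-SVP, in electronic energy, a conductor-like polarizable continuum model of toluene in place of the gas phase raises the barrier, counted from the separated molecules, by 1.8 kcal/mol, and at B3LYP-D3(BJ)/def2-SVP, in electronic energy, the SMD (solvation model based on density) continuum model of toluene in place of the gas phase raises the barrier, counted from the separated molecules, by 1.5 kcal/mol.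

That leaves where the step leads. The path shows a reaction energy of 4.7 kcal/mol between the minima at the two ends of the path, in electronic energy at B3LYP-D3(BJ)/def2-SVP in the gas phase. The better basis brings a reaction energy of 5.8 kcal/mol between the minima at the two ends of the path, in electronic energy at ωB97M-V/def2-TZVP//B3LYP-D3(BJ)/def2-SVP in the gas phase. The free molecules show a reaction energy of 1.4 kcal/mol between the separate, relaxed molecules of the two sides, in electronic energy at ωB97M-V/def2-TZVP//B3LYP-D3(BJ)/def2-SVP in the gas phase. The blind forecast of -4.0 kcal/mol for the reaction energy in electronic energy between the separate, relaxed molecules of the two sides at ωB97M-V/def2-TZVP//B3LYP-D3(BJ)/def2-SVP in the gas phase proved 5.4 kcal/mol too low.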